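`C[C:4](C#N)=[N+:3]=[N-:6].C/[N:5]=[CH:2]/CC(F)F`

Five atoms make up the ring in which the bonds change: C4, N3, N6, N5 and C2. The step as drawn is `C[C:4](C#N)=[N+:3]=[N-:6].C/[N:5]=[CH:2]/CC(F)F>>C[C@@:4]1(C#N)[N:3]=[N:6][N:5](C)[C@@H:2]1CC(F)F`. As drawn, from left to right, this step is a 1,3-dipolar cycloaddition of a diazo compound to an imine.

On the left, C4 carries a methyl group and a cyano group and is joined to N3, which is joined to the end nitrogen N6. In the imine, N5 bears a methyl group, and C2 bears a hydrogen and a difluoroethyl group. Two bonds form, C4-C2 and N6-N5. C4-N3 drops to a single bond, and C2-N5 drops to a single bond. The product is a ring of five atoms with a cyano group and a methyl group on C4.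

How high is the barrier of this step? One saddle point can carry several numbers, all correct. Which number belongs to which kind of energy, and where does the step end?

Unless something else is named, barriers are counted from the separated molecules and given in electronic energy, in the gas phase, at ωB97M-V/def2-TZVP//B3LYP-D3(BJ)/def2-SVP. The calculation gives a barrier that comes to 20.8 kcal/mol in electronic energy above the separated molecules at ωB97M-V/def2-TZVP//B3LYP-D3(BJ)/def2-SVP in the gas phase.

What becomes of that barrier once zero-point energy is included? The step comes to a barrier that comes to 22.2 kcal/mol in electronic energy with zero-point energy above the separated molecules at ωB97M-V/def2-TZVP//B3LYP-D3(BJ)/def2-SVP in the gas phase. For the shift itself, at B3LYP-D3(BJ)/def2-SVP in the gas phase, electronic energy with zero-point energy in place of electronic energy raises the barrier, counted from the separated molecules, by 1.4 kcal/mol.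

Does enthalpy move it again? In enthalpy, the step shows a barrier that comes to 21.3 kcal/mol in enthalpy above the separated molecules at ωB97M-V/def2-TZVP//B3LYP-D3(BJ)/def2-SVP in the gas phase. At B3LYP-D3(BJ)/def2-SVP in the gas phase, enthalpy in place of electronic energy moves the barrier, counted from the separated molecules, by 0.5 kcal/mol: the two values count as about the same.

What does the step look like in free energy? The harmonic treatment leads to a barrier that comes to 36.8 kcal/mol in free energy (harmonic, 1 atm) above the separated molecules at ωB97M-V/def2-TZVP//B3LYP-D3(BJ)/def2-SVP in the gas phase. At B3LYP-D3(BJ)/def2-SVP in the gas phase, free energy (harmonic, 1 atm) in place of electronic energy raises the barrier, counted from the separated molecules, by 16.0 kcal/mol.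

Soft vibrations can also be treated another way. In the treatment of low modes after Grimme, the entropy of each vibration lies between that of a harmonic oscillator and that of a free rotor, the softer the vibration the closer to the rotor, while zero-point energy and enthalpy stay harmonic. How far does that treatment carry the barrier? The step then shows a barrier that comes to 36.9 kcal/mol in free energy (low modes after Grimme, 1 atm) above the separated molecules at ωB97M-V/def2-TZVP//B3LYP-D3(BJ)/def2-SVP in the gas phase. At B3LYP-D3(BJ)/def2-SVP in the gas phase, free energy (low modes after Grimme, 1 atm) in place of electronic energy raises the barrier, counted from the separated molecules, by 16.1 kcal/mol.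

What remains is the standard state. With harmonic free energy, the change of standard state gives a barrier that comes to 34.9 kcal/mol in free energy (harmonic, 1 M) above the separated molecules at ωB97M-V/def2-TZVP//B3LYP-D3(BJ)/def2-SVP in the gas phase. At B3LYP-D3(BJ)/def2-SVP in the gas phase, free energy (harmonic, 1 M) in place of electronic energy raises the barrier, counted from the separated molecules, by 14.1 kcal/mol. With low modes after Grimme, the change gives a barrier that comes to 35.0 kcal/mol in free energy (low modes after Grimme, 1 M) above the separated molecules at ωB97M-V/def2-TZVP//B3LYP-D3(BJ)/def2-SVP in the gas phase. At B3LYP-D3(BJ)/def2-SVP in the gas phase, free energy (low modes after Grimme, 1 M) in place of electronic energy raises the barrier, counted from the separated molecules, by 14.2 kcal/mol.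

Where does the step lead? The step has a -11.1 kcal/mol reaction energy in electronic energy between the minima at the two ends of the path at B3LYP-D3(BJ)/def2-SVP in the gas phase. It also has a -16.6 kcal/mol reaction energy in electronic energy between the minima at the two ends of the path at ωB97M-V/def2-TZVP//B3LYP-D3(BJ)/def2-SVP in the gas phase.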